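Let us put both reactions on the board and go through the numbered atoms, one by one, and only then look at what moves.

`C[CH:7]([NH2:8])[NH2:13].[H]/[N:12]=[N:6]\[H]>>[H]/[N:8]=[CH:7]\C.[NH2:12][NH:6][NH2:13]` is the first reaction. C7 is a carbon of the diamine `C[CH:7]([NH2:8])[NH2:13]`: it bears a methyl group, one hydrogen and two amino groups. N8 is the nitrogen of one amino group and N13 is the nitrogen of the other. H8 is one of the two hydrogens on N8. N6 and N12 are the two nitrogens of diazene, `[H]/[N:12]=[N:6]\[H]`; they are joined by a double bond, and each carries one hydrogen of its own.

`Oc1c[nH:9][cH:3][cH:10]1>>OC1=[C-:10][CH2:3][NH:9][CH+]1` is the second reaction. We have a single molecule here, a pyrrole with a hydroxyl group: a five-membered ring made of four carbons and one nitrogen. N9 is the ring nitrogen, and it carries a hydrogen. C3 is the ring carbon next to N9, with one hydrogen of its own. C10 is the next carbon along, between C3 and the carbon that bears the hydroxyl group, and H10 is the hydrogen on C10. The remaining ring carbon, between N9 and the hydroxyl-bearing carbon, has one hydrogen and goes unlabelled.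

Now we ask what changes, and we go back to the diamine and diazene. H8 leaves N8 and ends on N12: N8-H8 breaks and N12-H8 forms. The amino group of N13 leaves C7 and ends on N6: C7-N13 breaks and N6-N13 forms. We count two bonds that form and two that break. C7-N8 rises to a double bond, and N6-N12 drops to a single bond. At the saddle point the reacting atoms H8, N12, N6, N13, C7 and N8 form a ring of six atoms. On the right we find an imine, `[H]/[N:8]=[CH:7]\C`, in which C7 keeps its methyl group and its hydrogen while N8 keeps one hydrogen. Beside it stands `[NH2:12][NH:6][NH2:13]`, a chain of three nitrogens, N12, N6 and N13, joined by single bonds. The carbon has given up a whole amino group, and diazene has taken up that group at one nitrogen and a hydrogen at the other.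

In the second reaction H10 moves from C10 to its neighbour C3: C10-H10 breaks and C3-H10 forms. One bond forms and one breaks. Three of the four named atoms form a ring at the saddle point, and a bond that changes lies outside it. The product is `OC1=[C-:10][CH2:3][NH:9][CH+]1`. C3 now carries two hydrogens. C10 carries none; it is drawn with a formal negative charge and with a double bond to the hydroxyl-bearing carbon. The unlabelled carbon next to N9 is drawn with a formal positive charge. The ring atoms and their sequence are those of the start; nothing has been added and nothing has left.

Where are the two alike, read off the board? In each drawing a hydrogen goes from one atom to another, and each has nitrogen among its named atoms. They part in much else. In one, two open-chain molecules go in and two other open-chain molecules come out, with a hydrogen and an amino group handed across. In the other, one ring goes in and one ring comes out, an isomer of the start. One hydrogen travels from nitrogen to nitrogen between molecules, the other from carbon to the neighbouring carbon within a ring. One set of products is drawn free of formal charges, the other product with two of them.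

Counting what goes in and what moves, two molecules go into the first reaction, one into the second reaction; in both a hydrogen is among the atoms whose bonds form or break. All barriers here stand at ωB97M-V/def2-TZVP on geometries from B3LYP-D3(BJ)/def2-SVP in the gas phase; the first reaction's barriers are counted from the separated molecules, the second's from the minimum at the reactant end of the path. Zero-point and thermal terms come from a frequency calculation at B3LYP-D3(BJ)/def2-SVP, at 298.15 K. From electronic energy to free energy, the first reaction's barrier in kcal/mol reads 55.0 (electronic energy), 54.6 (zero-point energy added), 53.4 (enthalpy), 65.8 (free energy, harmonic, 1 atm), 63.9 (free energy, low modes after Grimme, 1 M). From electronic energy to free energy, the second reaction's barrier in kcal/mol reads 67.3 (electronic energy), 64.5 (zero-point energy added), 64.3 (enthalpy), 64.7 (free energy, harmonic, 1 atm), 64.7 (free energy, low modes after Grimme, 1 M). Moving the standard state from 1 atm to 1 M lowers the free-energy barrier by 1.9 kcal/mol at 298.15 K (RT ln 24.46) where two molecules become one saddle point, as in the first reaction, and leaves it as it is where one species goes in, as in the second reaction. Apart from the standard state, the last step moves the first reaction's barrier by 0.0 and the second's by 0.0 kcal/mol: the low modes' treatment after Grimme.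

With the diamine and diazene on one side of the board and the hydroxypyrrole on the other, in electronic energy the second reaction's barrier is the higher by 12.3 kcal/mol; in free energy (low modes after Grimme, 1 M) the two lie within 1.0 kcal/mol of each other: the gap has closed to within that mark. Both drawings move a hydrogen from one atom to another; zero-point energy shifts the second reaction's barrier by -2.8 and the first reaction's by -0.4 kcal/mol; 2.4 kcal/mol lies between the two steps, and the lower one is the second reaction's. Two molecules that are one structure at the saddle point stand next to one molecule that is still one structure at its saddle point: from enthalpy to free energy (harmonic, 1 atm) the first reaction's barrier shifts by +12.4 and the second reaction's by +0.4 kcal/mol; 12.0 kcal/mol lies between the two steps, and the higher one is the first reaction's. N6-N13 and N12-H8 form between the diamine and diazene, and at the saddle point the two molecules are one structure. The first reaction's step from enthalpy to free energy (harmonic, 1 atm), +12.4 kcal/mol, by its parts: +10.4 from translation, +4.0 from rotation, -2.0 kcal/mol from vibrations. C3-H10 forms and C10-H10 breaks inside a single molecule, which is still one structure at its saddle point. Of the second reaction's step of +0.4 kcal/mol from enthalpy to free energy (harmonic, 1 atm), translation gives 0.0, rotation 0.0, the vibrations +0.4 kcal/mol. Side by side on the board, of the two steps from enthalpy to free energy, the motion of whole molecules (translation and rotation) gives +14.4 in the first reaction and 0.0 kcal/mol in the second reaction: in the first reaction the vibrations give back a part of what the lost motion costs. On the count of molecules that go in, the step from enthalpy to free energy is the higher for the reaction from two molecules, as in 100 of 100 pairs of this kind. Where two molecules must meet, the saddle point has less freedom of motion than the separate molecules; the entropy lost, times the temperature, adds to the free-energy barrier.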